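Here is the problem as it is set. Take the reaction `C#[C:3][O:6][CH2:9][CH2:5][NH2:8]>>[O:6]=[CH2:9].[NH:8]=[CH2:5].C#[CH:3]`, in which one chain falls apart into three small molecules. How high is the barrier, and how long are the four forming and breaking bonds at the transition state? On the convention: energies are given in electronic energy at B3LYP-D3/TZVP in the gas phase, unless something else is named, and a barrier is counted from the reactant as the data set optimised it on its own. The RGD1 data set gives the energies, at B3LYP-D3/TZVP; ours, on the set's geometries, are the bond orders and charges, at B3LYP-D3(BJ)/def2-SVP; the set assigned the saddle point to this reaction with a trained classifier, and it reports no path followed from it at a DFT level.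

Now the solution, and you begin with the drawn structures. The reactant `C#[C:3][O:6][CH2:9][CH2:5][NH2:8]` is a chain: an ethynyl group on an oxygen atom, then two methylene groups, then an amino group. The products are `[CH2:9]=[O:6]`, `[CH2:5]=[NH:8]` and `C#[CH:3]`. Which bonds must change? C3-H8 forms. N8-H8 breaks, C9-C5 breaks and O6-C3 breaks. C9-O6 rises to a double bond, and C5-N8 rises to a double bond as well. Count the atoms involved, H8, C3, O6, C9, C5 and N8, and you have a ring of six atoms at the transition state.

What would one say without a computer? The forecaster reasoned that two strong single bonds have to be given up in a neutral molecule. It thought the bond from oxygen to the alkyne carbon should be short and stiff, because the oxygen lone pair was thought to donate into the triple bond. The forecaster judged that this extra cleavage should raise the cost above that of a simple elimination of the same six-centre kind. The forecaster also argued, mistakenly, that the same donation should make C3 a willing acceptor of the hydrogen; such donation in fact enriches the terminal alkyne carbon, not C3. It thought the amine to be a middling hydrogen donor, so it expected the hydrogen to sit about equally placed between nitrogen and carbon. For O6-C3 it expected a stretch clearly beyond the ether value, but not a complete cleavage.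

How high is the climb? The calculation gives a barrier in electronic energy at B3LYP-D3/TZVP in the gas phase (above the reactant as the data set optimised it on its own) that comes to 86.6 kcal/mol. On the barrier: the blind forecast of 48.0 kcal/mol for the barrier in electronic energy at B3LYP-D3/TZVP in the gas phase (above the reactant as the data set optimised it on its own) came out 38.6 kcal/mol too low.

And the two sides? For the balance of the step the calculation gives a reaction energy of 27.8 kcal/mol in electronic energy at B3LYP-D3/TZVP in the gas phase (between the molecules of the two sides, each as the data set optimised it on its own). For the way back it gives a 58.8 kcal/mol reverse barrier in electronic energy at B3LYP-D3/TZVP in the gas phase (above the separate products, each as the data set optimised it on its own).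

Where do the atoms stand at the saddle point? The calculated geometry has C3-H8 at 1.21 Å and N8-H8 at 1.38 Å and C9-C5 at 1.94 Å and O6-C3 at 1.80 Å at the transition state. On the new bond to hydrogen: the forecast of 1.40 Å for C3-H8 came out 0.19 Å too long. On the bond from oxygen to the alkyne carbon: the forecast of 1.92 Å for O6-C3 came out 0.12 Å too long, which counts as a hit.

How far has each bond changed? You need a definition here: by bond order is meant the Wiberg bond order in the IAO basis, by charge the IAO charge, at B3LYP-D3(BJ)/def2-SVP on the data set's geometries. For the hydrogen transfer, C3-H8 has made 61% of its change in bond order at the transition state, and N8-H8 has made 62% of its change in bond order. On that pair: at the transition state, N8-H8 and C3-H8 are about equally far along. For the two skeletal bonds, C9-C5 has made 47% of its change in bond order at the transition state, and O6-C3 has made 58% of its change in bond order. Their bond orders can be set side by side: the bond order of C9-C5 at the transition state, 0.52, and that of O6-C3, 0.49, are about the same. The two bonds that gain double-bond character show a bond order of 1.38 for C9-O6 at the transition state and a bond order of 1.44 for C5-N8. Over the ring, on average the four forming and breaking bonds stand at 57% of their change in bond order, and the transition state is central.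

The answer: a barrier of 86.6 kcal/mol in electronic energy at B3LYP-D3/TZVP in the gas phase (above the reactant as the data set optimised it on its own); C3-H8 at 1.21 Å and N8-H8 at 1.38 Å and C9-C5 at 1.94 Å and O6-C3 at 1.80 Å at the transition state.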